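What barrier does the step `C/[N:7]=[C:5](O)/C=[C:1](/C)[C:8]#N>>C[N:7]([C:8]#N)[C@:5]1(O)C=[C:1]1C` have in two kinds of calculation, where does it stand among the steps of its class, and what is to be allowed for on a next step of that class? In the reactant, C5 bears a hydroxyl group and a double bond to N7, and N7 bears a methyl group. Next to C5 stands a carbon with one hydrogen, joined by a double bond to C1. C1 bears a methyl group and the cyano group, whose carbon is C8. The steps classed with this one are steps that start from one molecule, taken from a public data set and computed anew; they share one pattern of bonds with it: a carbon-carbon bond forms, a carbon-nitrogen bond forms, a carbon-carbon bond breaks and a carbon-nitrogen double bond becomes a single bond. For the class it counts which bonds change and which of them share an atom, nothing else in the molecule; no member has more than 10 non-hydrogen atoms. In this step, C5-C1 forms and C1-C8 breaks, which takes the cyano group off C1. N7-C8 forms, which places that group on N7, and C5-N7 drops to a single bond. At the saddle point, C1, C5, N7 and C8 form a ring of four atoms. The product holds a new ring of three carbons, closed by C5-C1, with its double bond at C1. C5 is now a stereocentre that bears the hydroxyl group and N7, and N7 bears the methyl and cyano groups. Electronic energies in the gas phase, barriers from the minimum at the reactant end of the path; both levels on geometries from B3LYP-D3(BJ)/def2-SVP. -0.4 kcal/mol: by so much this step's barrier moves from M06-2X/def2-TZVP, 84.9 kcal/mol, to ωB97M-V/def2-TZVP, 84.5 kcal/mol. Over 101 steps of the class, computed alike, that change has a median of +0.7 kcal/mol; its middle eight tenths run from -1.2 kcal/mol to +2.2 kcal/mol: this step lies inside that span. The class's median move, +0.7 kcal/mol, is smaller than the allowance: on a next step of this class computed alike it is the allowance that counts: 1.9 kcal/mol around the barrier at M06-2X/def2-TZVP with the median added, as in eight of ten or more of these steps. With nothing added this step's barrier at M06-2X/def2-TZVP lies 0.4 kcal/mol from the one at ωB97M-V/def2-TZVP; the class's median brings it to 85.6 kcal/mol, which is 1.1 kcal/mol off: within the allowance; here the barrier at M06-2X/def2-TZVP taken as it is lies nearer than the sum. The 101 steps counted include this step.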